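`C/[N+:7]([CH2-:4])=[CH:3]\C#N.CC(=O)[C:9]#[CH:5]`

Bonds to make and break, by label: C3-C5, C4-C9, C5-C9 and C3-N7, all read off `C/[N+:7]([CH2-:4])=[CH:3]\C#N.CC(=O)[C:9]#[CH:5]>>CC(=O)[C:9]1=[CH:5][C@H:3](C#N)[N:7](C)[CH2:4]1`. The step drawn here, read from left to right, is a 1,3-dipolar cycloaddition of an azomethine ylide to an alkyne.

Start with the ylide, a chain of three atoms: C3, N7 and C4. C4 is a methylene end with two hydrogens and the formal minus charge. N7 stands in the middle with the formal plus charge, a methyl group, a single bond to C4 and a double bond to C3. C3 is the other end of the chain and carries one hydrogen and a cyano group.

The alkyne has its triple bond between C5 and C9. C5 is the terminal carbon, with one hydrogen on it. C9 is the internal carbon and carries an acetyl group. Neither the cyano group on C3 nor the acetyl group on C9 takes part in any change drawn; both stay where they are.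

Now the pairing, as the labels give it. C3 joins C5, the carbon with the hydrogen, and C4 joins C9, the carbon with the acetyl group. So C3-C5 forms and C4-C9 forms, two new carbon-carbon bonds, and C5-C9 drops to a double bond and C3-N7 to a single bond. No bond breaks as drawn: no atom leaves, and every atom of both molecules ends up in the one product.

New in that product is a five-membered ring of N7, C3, C5, C9 and C4, with its double bond between C5 and C9. N7 is a neutral amine nitrogen that keeps its methyl group, and C3 is a stereocentre, drawn with one configuration.

Both barriers are electronic energies in the gas phase, counted from the complex of the two partners, on geometries from B3LYP-D3(BJ)/def2-SVP. The barriers here count from the complex to which the two molecules first bind: at M06-2X/def2-TZVP it lies 7.5 kcal/mol below them, and from them the barrier would read -2.7 kcal/mol, a negative number. 4.8 kcal/mol at M06-2X/def2-TZVP, 4.5 kcal/mol at ωB97M-V/def2-TZVP: this step's barrier moves by -0.3 kcal/mol between the two. That move has a median of -0.5 kcal/mol in its class (137 steps computed alike) and runs from -0.9 kcal/mol to -0.2 kcal/mol in eight of ten: this step lies inside that span. The barrier at M06-2X/def2-TZVP with the class's median added came within 0.4 kcal/mol of the barrier at ωB97M-V/def2-TZVP in eight of ten or more of these steps: allow for as much on a next step of the class. On this step itself 4.8 kcal/mol with the median added gives 4.3 kcal/mol, 0.2 kcal/mol from the 4.5 kcal/mol at ωB97M-V/def2-TZVP: within that allowance; without the median added the miss is 0.3 kcal/mol; this step is one of the 137 steps counted.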